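`C=C[N:3]=[N+:7]=[N-:8].CC(=O)O[CH:9]=[C:6](C)C`

Five atoms make up the ring in which the bonds change at the saddle point: N3, N7 and N8 of the azide, C6 and C9 of the alkene. The azide is `C=C[N:3]=[N+:7]=[N-:8]`, in which N3 carries a vinyl group and N8 is the terminal nitrogen with the formal negative charge. The alkene is `CC(=O)O[CH:9]=[C:6](C)C`, in which C9 bears the acetoxy group and a hydrogen, while C6 bears two methyl groups. In the product `C=C[N:3]1[N:7]=[N:8][C:6](C)(C)[C@@H:9]1OC(C)=O` N3-C9 is a new bond and N8-C6 is a new bond. Within the alkene C9-C6 drops to a single bond, and within the azide N3-N7 drops to a single bond. The vinyl group on N3 and the acetoxy group on C9 keep their connectivity throughout, and C9 becomes a stereocentre.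

The saddle point and the minima on both sides were optimised at B3LYP-D3(BJ)/def2-SVP in the gas phase, and each further level enters as a single point on those structures. What remains open is a matter of numbers. How high is the barrier at the level that supplied the geometries? What does its dispersion term contribute? What do the remaining levels return for the same step?

A convention comes before any energy: unless something else is named, an energy here is an electronic energy at B3LYP-D3(BJ)/def2-SVP in the gas phase, and a barrier is counted from the separated molecules. For the cycloaddition the optimisation yields a barrier in electronic energy above the separated molecules at B3LYP-D3(BJ)/def2-SVP in the gas phase that comes to 13.2 kcal/mol. The accompanying value for the product side is a reaction energy of -33.1 kcal/mol in electronic energy between the separate, relaxed molecules of the two sides at B3LYP-D3(BJ)/def2-SVP in the gas phase. As to the dispersion term, at B3LYP-D3(BJ)/def2-SVP, in electronic energy, the D3(BJ) dispersion term lowers the barrier, counted from the separated molecules, by 8.4 kcal/mol. With that term left out, the result is a barrier in electronic energy above the separated molecules at B3LYP/def2-SVP//B3LYP-D3(BJ)/def2-SVP in the gas phase that comes to 21.6 kcal/mol, along with a reaction energy of -24.6 kcal/mol in electronic energy between the separate, relaxed molecules of the two sides at B3LYP/def2-SVP//B3LYP-D3(BJ)/def2-SVP in the gas phase.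

The next pair of levels shares one functional and differs in basis set. The first of them gives a barrier in electronic energy above the separated molecules at M06-2X/6-31G(d)//B3LYP-D3(BJ)/def2-SVP in the gas phase that comes to 17.4 kcal/mol. Against the geometry's own level, going from B3LYP-D3(BJ)/def2-SVP to M06-2X/6-31G(d)//B3LYP-D3(BJ)/def2-SVP, in electronic energy in the gas phase, raises the barrier, counted from the separated molecules, by 4.2 kcal/mol. Its value for the overall change is a reaction energy of -40.2 kcal/mol in electronic energy between the separate, relaxed molecules of the two sides at M06-2X/6-31G(d)//B3LYP-D3(BJ)/def2-SVP in the gas phase. The second of the pair affords a barrier in electronic energy above the separated molecules at M06-2X/def2-TZVP//B3LYP-D3(BJ)/def2-SVP in the gas phase that comes to 22.8 kcal/mol, and going from B3LYP-D3(BJ)/def2-SVP to M06-2X/def2-TZVP//B3LYP-D3(BJ)/def2-SVP, in electronic energy in the gas phase, raises the barrier, counted from the separated molecules, by 9.6 kcal/mol. The product side then stands at a reaction energy of -33.0 kcal/mol in electronic energy between the separate, relaxed molecules of the two sides at M06-2X/def2-TZVP//B3LYP-D3(BJ)/def2-SVP in the gas phase.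

A last pair again shares a functional across two basis sets. Here the single point provides a barrier in electronic energy above the separated molecules at ωB97X-D/6-311+G(d,p)//B3LYP-D3(BJ)/def2-SVP in the gas phase that comes to 19.4 kcal/mol, with a reaction energy of -37.3 kcal/mol in electronic energy between the separate, relaxed molecules of the two sides at ωB97X-D/6-311+G(d,p)//B3LYP-D3(BJ)/def2-SVP in the gas phase. For this level, going from B3LYP-D3(BJ)/def2-SVP to ωB97X-D/6-311+G(d,p)//B3LYP-D3(BJ)/def2-SVP, in electronic energy in the gas phase, raises the barrier, counted from the separated molecules, by 6.2 kcal/mol. Its partner returns a barrier in electronic energy above the separated molecules at ωB97X-D/def2-TZVP//B3LYP-D3(BJ)/def2-SVP in the gas phase that comes to 22.8 kcal/mol and a reaction energy of -33.5 kcal/mol in electronic energy between the separate, relaxed molecules of the two sides at ωB97X-D/def2-TZVP//B3LYP-D3(BJ)/def2-SVP in the gas phase. Set against the level of the geometries, going from B3LYP-D3(BJ)/def2-SVP to ωB97X-D/def2-TZVP//B3LYP-D3(BJ)/def2-SVP, in electronic energy in the gas phase, raises the barrier, counted from the separated molecules, by 9.6 kcal/mol.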